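`COC(=O)[C:7]#[N+:5][S-:9].[CH:2]#[CH:8]`

Two bonds form in this step: C7-C2 and S9-C8. Nothing is drawn as breaking, yet C7-N5 and C2-C8, both triple bonds in the reactants, become ring bonds of the product. The reactants are `COC(=O)C#[N+][S-]` and `C#C`, and the product is `COC(=O)c1ccsn1`, which holds a five-membered ring. How high is the barrier to this ring closure? One saddle point can be quoted as several numbers, so which kind of energy, which level and which medium stand behind each of them?

For what follows, the level is ωB97M-V/def2-TZVP//B3LYP-D3(BJ)/def2-SVP in the gas phase and the energies are given in electronic energy, unless something else is named; a barrier is counted from the separated molecules. On that footing the calculation arrives at a barrier in electronic energy above the separated molecules at ωB97M-V/def2-TZVP//B3LYP-D3(BJ)/def2-SVP in the gas phase that comes to 7.2 kcal/mol. Zero-point energy is the next term, and the step then shows a barrier in electronic energy with zero-point energy above the separated molecules at ωB97M-V/def2-TZVP//B3LYP-D3(BJ)/def2-SVP in the gas phase that comes to 8.0 kcal/mol.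

The enthalpy of activation is the heat content of the saddle point minus that of the reactants. For this step the computed value is a barrier in enthalpy above the separated molecules at ωB97M-V/def2-TZVP//B3LYP-D3(BJ)/def2-SVP in the gas phase that comes to 7.2 kcal/mol.

Free energy is the next kind, and here the calculation returns a barrier in free energy (harmonic, 1 atm) above the separated molecules at ωB97M-V/def2-TZVP//B3LYP-D3(BJ)/def2-SVP in the gas phase that comes to 17.8 kcal/mol. The treatment of the low modes is a further choice, which leads to a barrier in free energy (low modes after Grimme, 1 atm) above the separated molecules at ωB97M-V/def2-TZVP//B3LYP-D3(BJ)/def2-SVP in the gas phase that comes to 17.9 kcal/mol. The standard state is the last choice of this sort, and the harmonic treatment then comes out as a barrier in free energy (harmonic, 1 M) above the separated molecules at ωB97M-V/def2-TZVP//B3LYP-D3(BJ)/def2-SVP in the gas phase that comes to 15.9 kcal/mol. Its counterpart with the other treatment of the low modes is a barrier in free energy (low modes after Grimme, 1 M) above the separated molecules at ωB97M-V/def2-TZVP//B3LYP-D3(BJ)/def2-SVP in the gas phase that comes to 16.0 kcal/mol.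

The geometries can stay as they are while the electronic method changes: on the geometries optimised at B3LYP-D3(BJ)/def2-SVP, the saddle point's and those of the minima on both sides, the barrier in electronic energy above the separated molecules in the gas phase comes to 2.7 kcal/mol at B3LYP-D3(BJ)/def2-SVP, 2.4 kcal/mol at B3LYP-D3(BJ)/6-31G(d), 5.1 kcal/mol at B3LYP-D3(BJ)/def2-TZVP, 7.3 kcal/mol at M06-2X/6-311+G(d,p) and 7.2 kcal/mol at ωB97M-V/def2-TZVP. Taking each single-point level in turn against the level of the geometries, set against B3LYP-D3(BJ)/def2-SVP, B3LYP-D3(BJ)/6-31G(d)//B3LYP-D3(BJ)/def2-SVP moves the barrier, counted from the separated molecules, by 0.3 kcal/mol, which counts as about the same, both in electronic energy in the gas phase. Next, set against B3LYP-D3(BJ)/def2-SVP, B3LYP-D3(BJ)/def2-TZVP//B3LYP-D3(BJ)/def2-SVP raises the barrier, counted from the separated molecules, by 2.4 kcal/mol, both in electronic energy in the gas phase. The remaining comparison is this: set against B3LYP-D3(BJ)/def2-SVP, M06-2X/6-311+G(d,p)//B3LYP-D3(BJ)/def2-SVP raises the barrier, counted from the separated molecules, by 4.7 kcal/mol, both in electronic energy in the gas phase.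

The medium remains, with two continuum models for each of two solvents. For the polar nitrile solvent, going from the gas phase to a conductor-like polarizable continuum model of acetonitrile at B3LYP-D3(BJ)/def2-SVP, in electronic energy, raises the barrier, counted from the separated molecules, by 1.9 kcal/mol, and going from the gas phase to the SMD (solvation model based on density) continuum model of acetonitrile at B3LYP-D3(BJ)/def2-SVP, in electronic energy, raises the barrier, counted from the separated molecules, by 2.0 kcal/mol. With the second solvent, going from the gas phase to a conductor-like polarizable continuum model of toluene at B3LYP-D3(BJ)/def2-SVP, in electronic energy, raises the barrier, counted from the separated molecules, by 1.1 kcal/mol, and going from the gas phase to the SMD (solvation model based on density) continuum model of toluene at B3LYP-D3(BJ)/def2-SVP, in electronic energy, raises the barrier, counted from the separated molecules, by 1.4 kcal/mol.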